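`C[S@:3]([CH2:5][C:1](C=O)=[CH2:8])=[O:4]>>C[S:3][O:4][CH2:8][C:1](C=O)=[CH2:5]`

`C[S@:3]([CH2:5][C:1](c1ccco1)=[CH2:8])=[O:4]>>C[S:3][O:4][CH2:8][C:1](c1ccco1)=[CH2:5]`

Taken from left to right as drawn, each of the two reactions is a [2,3]-sigmatropic rearrangement of an allylic sulfoxide or selenoxide (the Mislow-Evans type).

The one change between the two structures is the group on C1: a formyl group in the formyl member, a 2-furyl group in the 2-furyl member. On the left-hand side of each reaction stands an allylic sulfoxide. Its S3 carries a methyl group, the oxygen O4 by a double bond, and the methylene carbon C5; C5 is joined to C1, and C1 carries the terminal methylene carbon C8 by a double bond. S3 is drawn as a stereocentre there. On the right-hand side S3 bears two bonds, one to its methyl group and one to O4, and O4 is joined to C8. The right-hand side thus has one bond that the left-hand side lacks, C8-O4, and C5-S3 is gone. S3-O4 and C8-C1 are single bonds on the right-hand side, and C1-C5 is the double bond there, with C5 as the terminal methylene carbon. On both sides the changed group is bonded directly to C1. It therefore stands on an atom of C1-C5 and C8-C1, and next to C5 and C8, the carbon ends of the bonds that break and form.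

A difference of 1.0 kcal/mol or less is too close to call; above that, the lower reaction energy is the more negative or less positive one; the structures of reactants and products were optimised once, at B3LYP-D3(BJ)/def2-SVP, and both levels use them; only the level changes; the reaction energies stay electronic and in the gas phase; a reaction energy is, for both members, the difference between the reactant and the product, each at its lowest located minimum, left-hand side subtracted from right-hand side.

At M06-2X/def2-TZVP the formyl member shows a reaction energy of 1.6 kcal/mol, the 2-furyl member one of -2.4 kcal/mol, so that the 2-furyl member lies 4.0 kcal/mol lower.

The reaction energies at ωB97M-V/def2-TZVP are 3.5 kcal/mol (the formyl member) and -0.2 kcal/mol (the 2-furyl member); the difference comes to 3.7 kcal/mol, and the lower value belongs to the 2-furyl member.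

Run the 2-furyl member's reaction forwards and the formyl member's backwards, on paper: the energy of that exchange is the 2-furyl member's reaction energy less the formyl member's.

The shifts from M06-2X/def2-TZVP to ωB97M-V/def2-TZVP are +1.9 kcal/mol (the formyl member) and +2.2 kcal/mol (the 2-furyl member); the difference reads -4.0 kcal/mol at M06-2X/def2-TZVP and -3.7 kcal/mol at ωB97M-V/def2-TZVP and so changes by 0.3 kcal/mol.

From 130 reactions of this class 155 pairs were formed and counted: the median sizes are 1.7 kcal/mol for the shift of a reaction energy and 0.3 kcal/mol for the change of a difference; in eight pairs out of ten the change stays at 0.5 kcal/mol or less; of 96 pairs with a lower member at M06-2X/def2-TZVP, that member is still the lower at ωB97M-V/def2-TZVP in 83, the other one in none, and the call is too close in 13; the pairs counted for the class include this pair.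

For one more pair from the class, take the difference as it stands at M06-2X/def2-TZVP and use that value at ωB97M-V/def2-TZVP: eight pairs out of ten stay within 0.5 kcal/mol; in 83 of the 96 ranked pairs the lower member stays the same; a difference changes by 0.3 kcal/mol in the median, a reaction energy on its own shifts by 1.7 kcal/mol: at least twice as much; what is measured is the change of level, not the error of either level.

This pair's own difference changes by 0.3 kcal/mol between the two settings, within the rule's 0.5 kcal/mol; and the 2-furyl member keeps the lower reaction energy from M06-2X/def2-TZVP to ωB97M-V/def2-TZVP.

How often such an estimate holds was counted on some computed cases of the class; for further cases it may hold less often.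

By experiment, the equilibrium between an allylic sulfoxide and its sulfenate usually lies on the side of the sulfoxide.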